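As drawn, `c1ccc([C:8]#[N+:4][S-:9])cc1.C[C:1](C=O)=[CH2:5]>>C[C@@:1]1(C=O)[S:9][N:4]=[C:8](c2ccccc2)[CH2:5]1` places a phenyl group on C8, which is triply bonded to N4, and N4 carries S9 with its negative charge; on the other partner, C1 bears a methyl group and a formyl group, and its double bond runs to the methylene end C5. Two bonds form, C8-C5 and S9-C1. In the same step C5-C1 drops to a single bond, and C8-N4 is drawn triple on the left and double on the right. The product is a five-membered ring with sulfur and nitrogen side by side. As drawn, from left to right, this step is a 1,3-dipolar cycloaddition of a nitrile sulfide to an alkene. The transition state has the s-cis shape: the oxygen of the carbonyl group on C1 lies on the same side of its bond to C1 as the double bond C5-C1.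

How high is the barrier to this step? How far does that height move with the kind of energy, and how far with the level of theory on unchanged geometries? Energies are given in electronic energy at ωB97M-V/def2-TZVP//B3LYP-D3(BJ)/def2-SVP in the gas phase and a barrier is counted from the separated molecules, unless something else is named. The calculation places the saddle point at a barrier that comes to 8.4 kcal/mol above the separated molecules, in electronic energy at ωB97M-V/def2-TZVP//B3LYP-D3(BJ)/def2-SVP in the gas phase.

Zero-point energy is the next kind to consider, and it brings a barrier that comes to 9.2 kcal/mol above the separated molecules, in electronic energy with zero-point energy at ωB97M-V/def2-TZVP//B3LYP-D3(BJ)/def2-SVP in the gas phase. Enthalpy comes next, with a barrier that comes to 8.9 kcal/mol above the separated molecules, in enthalpy at ωB97M-V/def2-TZVP//B3LYP-D3(BJ)/def2-SVP in the gas phase. Free energy follows, and the harmonic treatment yields a barrier that comes to 21.4 kcal/mol above the separated molecules, in free energy (harmonic, 1 atm) at ωB97M-V/def2-TZVP//B3LYP-D3(BJ)/def2-SVP in the gas phase. The treatment of low modes after Grimme gives each vibration an entropy between that of a harmonic oscillator and that of a free rotor, the closer to the rotor the softer the vibration, while zero-point energy and enthalpy stay harmonic. With that treatment the step has a barrier that comes to 22.2 kcal/mol above the separated molecules, in free energy (low modes after Grimme, 1 atm) at ωB97M-V/def2-TZVP//B3LYP-D3(BJ)/def2-SVP in the gas phase. The standard state is the remaining setting, and the harmonic treatment then yields a barrier that comes to 19.5 kcal/mol above the separated molecules, in free energy (harmonic, 1 M) at ωB97M-V/def2-TZVP//B3LYP-D3(BJ)/def2-SVP in the gas phase. The low modes after Grimme yield a barrier that comes to 20.3 kcal/mol above the separated molecules, in free energy (low modes after Grimme, 1 M) at ωB97M-V/def2-TZVP//B3LYP-D3(BJ)/def2-SVP in the gas phase.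

The level of theory is the other setting that varies here. On the geometries optimised at B3LYP-D3(BJ)/def2-SVP, the saddle point's and those of the minima on both sides, the barrier in electronic energy above the separated molecules in the gas phase comes to 2.9 kcal/mol at B3LYP-D3(BJ)/def2-SVP, 13.3 kcal/mol at B3LYP/6-31G(d), 4.0 kcal/mol at B3LYP-D3(BJ)/6-31G(d), 2.6 kcal/mol at PBE0-D3(BJ)/def2-SVP and 8.4 kcal/mol at ωB97M-V/def2-TZVP. Taking the level of the geometries as the reference, going from B3LYP-D3(BJ)/def2-SVP to B3LYP/6-31G(d)//B3LYP-D3(BJ)/def2-SVP, in electronic energy in the gas phase, raises the barrier, counted from the separated molecules, by 10.4 kcal/mol. In the same comparison, going from B3LYP-D3(BJ)/def2-SVP to B3LYP-D3(BJ)/6-31G(d)//B3LYP-D3(BJ)/def2-SVP, in electronic energy in the gas phase, raises the barrier, counted from the separated molecules, by 1.1 kcal/mol. Then, going from B3LYP-D3(BJ)/def2-SVP to PBE0-D3(BJ)/def2-SVP//B3LYP-D3(BJ)/def2-SVP, in electronic energy in the gas phase, moves the barrier, counted from the separated molecules, by 0.3 kcal/mol: the two values count as about the same.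

The step ends at the ring. It shows a reaction energy of -32.4 kcal/mol between the minima at the two ends of the path, in electronic energy at B3LYP-D3(BJ)/def2-SVP in the gas phase. It carries a reaction energy of -42.5 kcal/mol between the minima at the two ends of the path, in electronic energy at ωB97M-V/def2-TZVP//B3LYP-D3(BJ)/def2-SVP in the gas phase.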